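For the step `CC(C)C[C:3]([C:7](C)=[O:2])=[C:8]=[O:6].FC(F)(F)[CH:1]=[O:5]>>CC(C)C[C:3]1=[C:7](C)[O:2][C@@H:1](C(F)(F)F)[O:5][C:8]1=[O:6]`, how high is the barrier, and how far does that number differ from level to level?

Two bonds have to be made, O2-C1 and C8-O5. No pair of bonded atoms comes apart in this step; what remains is a shift of double bonds in the drawn structures. C1-O5 drops to a single bond, O2-C7 drops to a single bond, C3-C8 drops to a single bond, and C7-C3 rises to a double bond. The structures show where each atom comes from. O2 is the carbonyl oxygen on C7, which also bears a methyl group. C8 is the central carbon of the ketene unit, double-bonded to both C3 and O6. C1 carries the trifluoromethyl group and one hydrogen, and O5 is its carbonyl oxygen. C3 keeps its branched alkyl chain. The atoms C3, C7, O2, C1, O5 and C8 make up a ring of six atoms in the product, with O6 as a carbonyl oxygen outside the ring on C8, and C1 is a stereocentre there.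

As drawn, from left to right, this step is a [4+2] cycloaddition of an alpha-oxoketene with a carbonyl compound to a 1,3-dioxin-4-one.

What does the calculation give for the climb to the saddle point of this step, and what does each further level give? The saddle point and the minima on both sides were optimised at B3LYP-D3(BJ)/def2-SVP, and every other level here is a single point on those structures. The level is B3LYP-D3(BJ)/def2-SVP in the gas phase and the energies are given in electronic energy, unless something else is named; a barrier is counted from the separated molecules.

The calculation finds a barrier in electronic energy above the separated molecules at B3LYP-D3(BJ)/def2-SVP in the gas phase that comes to 0.0 kcal/mol. The two partners meet in a complex on the way to the saddle point, and that start carries a barrier in electronic energy above the complex of the two partners at B3LYP-D3(BJ)/def2-SVP in the gas phase that comes to 9.7 kcal/mol. Counted from the complex of the two partners the barrier in electronic energy at B3LYP-D3(BJ)/def2-SVP in the gas phase is 9.7 kcal/mol higher than counted from the separated molecules. The depth of the complex is no sharp number here: in a double-zeta basis close partners borrow each other's basis functions, and that lowers both the complex and the transition state by a few kcal/mol against the separated molecules. The whole step carries a reaction energy of -37.3 kcal/mol in electronic energy between the separate, relaxed molecules of the two sides at B3LYP-D3(BJ)/def2-SVP in the gas phase.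

Two further levels remain, each taken on the same structures. What do they give for the barrier and for the whole step?

The next level brings a barrier in electronic energy above the separated molecules at M06-2X/6-31G(d)//B3LYP-D3(BJ)/def2-SVP in the gas phase that comes to 2.9 kcal/mol. Going from B3LYP-D3(BJ)/def2-SVP to M06-2X/6-31G(d)//B3LYP-D3(BJ)/def2-SVP, in electronic energy in the gas phase, raises the barrier, counted from the separated molecules, by 3.0 kcal/mol. For the whole step, the same single point carries a reaction energy of -44.4 kcal/mol in electronic energy between the separate, relaxed molecules of the two sides at M06-2X/6-31G(d)//B3LYP-D3(BJ)/def2-SVP in the gas phase.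

The last level in the series brings a barrier in electronic energy above the separated molecules at ωB97X-D/6-311+G(d,p)//B3LYP-D3(BJ)/def2-SVP in the gas phase that comes to 6.6 kcal/mol. Going from B3LYP-D3(BJ)/def2-SVP to ωB97X-D/6-311+G(d,p)//B3LYP-D3(BJ)/def2-SVP, in electronic energy in the gas phase, raises the barrier, counted from the separated molecules, by 6.7 kcal/mol. For the whole step, this single point carries a reaction energy of -31.3 kcal/mol in electronic energy between the separate, relaxed molecules of the two sides at ωB97X-D/6-311+G(d,p)//B3LYP-D3(BJ)/def2-SVP in the gas phase.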